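Question: how large is the correction to the barrier of the step `C[CH2:2][C:3](=[O:4])/[C:5](N)=N\O>>[O+:4]#[C-:3].C[CH2:2]/[C:5](N)=N\O`, and what margin belongs on another step of its class?

C2-C5 has to be made, and C2-C3 and C5-C3 have to be broken. A class here gathers steps in which the same bonds change; in this step a carbon-carbon bond forms, two carbon-carbon bonds break and a carbon-oxygen double bond becomes a triple bond; its fellow members are steps that start from one molecule, from two public data sets, recomputed here. The class takes in which changing bonds share an atom and leaves out all else in a structure; in size the members go up to 10 non-hydrogen atoms.

The reactant `C[CH2:2][C:3](=[O:4])/[C:5](N)=N\O` is a single open-chain ketone: C3 carries the double bond to O4 and has two carbon neighbours, C2 and C5. C2 is a methylene carbon that bears a methyl group. C5 carries an amino group and a double bond to a nitrogen, and that nitrogen bears a hydroxyl group. No atom of the reactant carries a formal charge, and no ring is drawn in it. The two bonds that break meet at C3, which leaves that carbon with O4 as its only partner. C2 and C5 are both bonded to C3, and the new bond joins these two atoms. At the saddle point C2, C3 and C5 form a ring of three atoms, with O4 outside it. The step ends in two molecules. `[C-:3]#[O+:4]` is carbon monoxide: C3-O4 is drawn as a triple bond, with a formal negative charge on C3 and a formal positive charge on O4. In `C[CH2:2]/[C:5](N)=N\O` the new bond C2-C5 joins the ethyl group directly to C5.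

B3LYP-D3(BJ)/def2-SVP for energies, geometries and harmonic frequencies alike, an ideal gas at 298.15 K and 1 atm; in this class one molecule passes through the saddle point, and barriers count from the minimum at the reactant end of the path. A free energy of activation holds more than the electronic barrier: the changes in zero-point energy and thermal enthalpy, and the entropy change times minus the temperature. In electronic energy the barrier is 86.5 kcal/mol, in free energy 82.0 kcal/mol: this step's correction comes to -4.5 kcal/mol. By itself the entropy term is -1.1 kcal/mol: on one molecule's way to the saddle point, translation and nearly all rotation stay as they were. Four in five of 36 counted steps of the class show a correction from -4.4 kcal/mol to -2.2 kcal/mol, median -3.1 kcal/mol; this step's correction lies under that range. The rule to carry over: electronic barrier less 3.1 kcal/mol gives the barrier in free energy, within 1.3 kcal/mol for at least four in five counted steps. 86.5 kcal/mol less 3.1 kcal/mol leaves 83.4 kcal/mol; computed: 82.0 kcal/mol; the gap, 1.4 kcal/mol, lies outside the margin.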